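In `COC(=O)Cc1cccc[n:6]1.C[C:9](=[O:1])[O:8][OH:5]>>COC(=O)Cc1cccc[n+:6]1[O-:5].C[C:9]([OH:1])=[O:8]`, N6 is the nitrogen of a six-membered pyridine ring: it bears no hydrogen, its two neighbours are ring carbons, and one of these carries a methylene group that joins the ring to a methyl ester, while the other carries a hydrogen. The second molecule is a peracid with a methyl group on its carbonyl carbon C9: C9 is doubly bonded to O1 and singly bonded to O8, O8 is bonded to O5, and O5 bears H5, the one hydrogen on oxygen in this molecule. As drawn, from left to right, this step is an oxidation of a pyridine at nitrogen to its N-oxide by a peracid. Two bonds form and two break. O5-O8 breaks, which parts the two oxygens of the peroxide link. O5-H5 breaks as well, and O5 becomes bonded to the ring through the new bond N6-O5. H5-O1 forms, so H5 passes from the terminal oxygen to the carbonyl oxygen of the same molecule. C9-O1 drops to a single bond and O8-C9 rises to a double bond, and the oxygen that held the peroxide link becomes the carbonyl oxygen. In the ring product, N6 has a formal positive charge and O5 has a formal negative charge, with N6 as its one bonded partner; the second product is acetic acid, whose hydroxyl oxygen is O1. Both barriers start from the separated molecules; B3LYP-D3(BJ)/def2-SVP is the level of geometries, harmonic frequencies and energies alike; the gases are ideal, 1 atm each, 298.15 K; in this class two molecules meet at the saddle point. From electronic to Gibbs free energy a barrier adds three changes: zero-point energy, thermal enthalpy, and entropy times minus the temperature. This step's barrier goes from 6.0 kcal/mol in electronic energy to 19.9 kcal/mol in free energy: by +13.9 kcal/mol. Two molecules become one unit at the saddle point, so free motion turns into vibration: the entropy term alone comes to +14.0 kcal/mol. Over 58 counted steps of the class: a median correction of +10.2 kcal/mol, +9.7 kcal/mol to +12.4 kcal/mol for four in five; this step's correction lies over that range. To estimate a further step of this class, add 10.2 kcal/mol to its electronic barrier and expect to be within 2.2 kcal/mol, as for at least four in five counted steps. For this step the sum is 16.2 kcal/mol, the computed barrier 19.9 kcal/mol: a gap of 3.7 kcal/mol, outside the margin. B3LYP-D3(BJ)/def2-SVP puts this step's electronic barrier too low: on the same geometries ωB97M-V/def2-TZVP gives 19.1 kcal/mol.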